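`C[C:2]#[CH:4].c1cc([S:6][OH:3])ccn1>>C[C:2](=[CH2:4])[S@:6](c1ccncc1)=[O:3]`

`C[C:2]#[CH:4].COc1ccc([S:6][OH:3])cc1>>COc1ccc([S@@:6]([C:2](C)=[CH2:4])=[O:3])cc1`

The pair shown is made of two reactions of a single class: from left to right as drawn, a syn addition of a sulfenic acid to an alkyne over five centres, giving the vinyl sulfoxide each time.

The single change between the two structures is the group on S6: a 4-pyridyl ring in the 4-pyridyl member, a 4-methoxyphenyl ring in the 4-methoxyphenyl member. On the left-hand side of each reaction stand two molecules: the terminal alkyne, with a methyl group on C2 and a hydrogen on C4, and the sulfenic acid, in which S6 bears the ring and O3, and O3 bears H3. On the right-hand side stands one molecule, the vinyl sulfoxide, in which S6 bears the ring, O3 and C2, and C4 is a methylene end. For both members the right-hand side has two bonds that the left-hand side lacks, C2-S6 and C4-H3, and O3-H3 is gone. The triple bond C4-C2 is a double bond on the right-hand side, and the sulfur-oxygen bond, single on the left, is drawn double on the right. The changed group is bonded directly to S6, an atom whose bonds change, on both sides of each reaction. Within that group the part that differs lies further off: the ring nitrogen of the 4-pyridyl member and the methoxy group of the 4-methoxyphenyl member each stand para to the ring carbon bonded to S6.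

Neither the kind of energy nor the level changes: each number is an electronic reaction energy at B3LYP-D3(BJ)/def2-SVP; for both members the reaction energy is taken between the separate, relaxed molecules of the two sides, right-hand side less left-hand side; which member has the lower, that is the more negative, reaction energy is said only for differences above 1.0 kcal/mol; the structures of reactants and products were optimised once, in the gas phase, and both media use them.

For the reaction energy in the gas phase the calculation returns -22.9 kcal/mol for the 4-pyridyl member and -25.8 kcal/mol for the 4-methoxyphenyl member; the 4-methoxyphenyl member's reaction energy is the lower of the two, by 2.9 kcal/mol.

Taken in a conductor-like polarizable continuum model of acetonitrile, the reaction energy is -20.7 kcal/mol in the 4-pyridyl member's case and -24.4 kcal/mol in the 4-methoxyphenyl member's: the 4-methoxyphenyl member is lower in reaction energy by 3.7 kcal/mol.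

On paper, the 4-methoxyphenyl member's reaction forwards and the 4-pyridyl member's backwards add up to an exchange, whose energy is the 4-methoxyphenyl member's reaction energy less the 4-pyridyl member's.

Putting the conductor-like model of acetonitrile in place of the gas phase shifts the 4-pyridyl member's reaction energy by +2.2 kcal/mol and the 4-methoxyphenyl member's by +1.4 kcal/mol; with its sign, the difference is -2.9 kcal/mol before and -3.7 kcal/mol after the change, 0.8 kcal/mol apart.

For this class the count runs over 217 pairs, which draw on 172 reactions: a pair's difference changes by a median of 0.5 kcal/mol, against 0.7 kcal/mol for a reaction energy alone, both as sizes; in eight pairs out of ten the change is 0.9 kcal/mol or less; a lower member can be named in the gas phase in 144 pairs: in the conductor-like model of acetonitrile the same member is lower in 133, the other in none, and the call is too close in 11; this pair is part of that count.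

In the case of one more pair from this class, the difference in the gas phase is kept as the estimate in the conductor-like model of acetonitrile, with 0.9 kcal/mol either way covering eight cases out of ten; in 133 of the 144 ranked pairs the lower member stays the same; for a single reaction energy the median shift is 0.7 kcal/mol, above the difference's 0.5 kcal/mol yet under two times that; agreement between the two settings is counted; the accuracy of the continuum model is a separate matter.

The rule, applied to this pair, misses by 0.8 kcal/mol, within the 0.9 kcal/mol allowed; and the 4-methoxyphenyl member keeps the lower reaction energy from the gas phase to the conductor-like model of acetonitrile.

How often such an estimate holds was counted on some computed cases of the class; for further cases it may hold less often.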